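What does the step `CC(C)[C:8](C(C)C)=[C:2]=O.[CH:4]#[CH:1]>>CC(C)[C:8]1(C(C)C)[C:2](=O)[CH:4]=[CH:1]1` make, and what becomes of its reaction energy?

Start at the reacting atoms. Two isopropyl groups sit on C8, the carbon next to C2, and C2 carries the oxygen. C4 and C1 each carry one hydrogen.

The step drawn here, read from left to right, is a [2+2] cycloaddition of a ketene with an alkyne to a cyclobutenone.

The left side holds two separate molecules. One is the ketene, in which C8-C2 is a double bond and C2 has a second double bond, to oxygen. The other is the alkyne, the smallest one possible, in which C4-C1 is a triple bond. The right side holds one molecule, the cyclobutenone, and its ring has four carbons, in the order C8, C2, C4, C1.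

Two new bonds link the two molecules: C8-C1 forms, and C2-C4 forms. Each of these bonds joins a ketene carbon to an alkyne carbon. C8-C2 drops to a single bond. C4-C1 drops to a double bond, which is the one carbon-carbon double bond of the ring. C8 has three neighbours on the left and four on the right. C2, C4 and C1 each have two neighbours on the left and three on the right. No atom on either side bears a formal charge.

Energies, geometries and harmonic frequencies alike come from B3LYP-D3(BJ)/def2-SVP, gas phase; the class is one in which two molecules become one; for both reaction energies the reactant side's energy is taken off the product side's: a difference between the separate, relaxed molecules of the two sides; 298.15 K, every species an ideal gas at 1 atm. The correction of this step is +16.0 kcal/mol: its reaction energy is -44.7 kcal/mol in electronic energy and -28.7 kcal/mol in free energy. By itself the entropy term is +12.9 kcal/mol: of two molecules' translation and rotation only one molecule's is left in the product; the rest of the correction, +3.1 kcal/mol, is zero-point energy and thermal enthalpy. Across all classes, over 22,021 computed steps in which two molecules become one (none larger than 28 non-hydrogen atoms), the median of the corrections is +18.1 kcal/mol and four in five fall between +16.1 kcal/mol and +19.7 kcal/mol; where no class is known, add 18.1 kcal/mol to the electronic reaction energy and keep a margin of 2.0 kcal/mol. That margin comes from the classes counted, most of them cycloadditions, and does not hold for every class: many steps that join two molecules add only about 15 kcal/mol. Within the class, over 76 counted steps, the correction has its median at +15.9 kcal/mol; +15.0 kcal/mol to +17.3 kcal/mol holds four of five; this step's own correction lies inside that range. On a further step of the class the estimate of the reaction energy in free energy is its electronic reaction energy plus 15.9 kcal/mol, give or take 1.4 kcal/mol, as far as that range reaches from the median; it is the correction's spread that the margin measures: how accurate the reaction energy is at this level is another matter. On this step, by the count of molecules alone, -44.7 kcal/mol plus 18.1 kcal/mol gives -26.6 kcal/mol, 2.1 kcal/mol from the computed -28.7 kcal/mol: outside the count's margin of 2.0 kcal/mol. Worked with the class's median, -44.7 kcal/mol plus 15.9 kcal/mol comes to -28.8 kcal/mol, 0.1 kcal/mol from the computed -28.7 kcal/mol, inside the class's margin of 1.4 kcal/mol; on this step the class's rule is the closer of the two.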